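For the step `[H]/N=[C:1](\N)[O:2][CH:6]=[C:8](C)C>>[H]/N=[C:1](\N)[C:8](C)(C)[CH:6]=[O:2]`, which bonds have to be made and broken, and how far and which way is its barrier corrected?

The steps classed with this one are steps that start from one molecule, taken from a public data set and computed anew; they share one pattern of bonds with it: a carbon-carbon bond forms, a carbon-oxygen bond breaks, a carbon-oxygen single bond becomes a double bond and a carbon-carbon double bond becomes a single bond. The class takes in which changing bonds share an atom and leaves out all else in a structure; in size the members go up to 10 non-hydrogen atoms.

C1-C8 has to be made and C1-O2 has to be broken. The reactant is one open-chain molecule, an isourea whose oxygen carries an alkenyl group. C1 is the isourea carbon: it bears an imino group with its hydrogen on nitrogen, an amino group and O2. O2 links C1 to C6. C6 carries one hydrogen and is double-bonded to C8, and C8 bears two methyl groups and no hydrogen. The new bond C1-C8 joins the isourea carbon to the methyl-bearing end of the carbon-carbon double bond, while C1-O2 is lost. C6-O2 rises to a double bond, and C8-C6 drops to a single bond. At the saddle point, C1, O2, C6 and C8 form a ring of four atoms. The product is an open-chain amidine: C1 now bears C8 in place of O2, C8 is a quaternary carbon, and C6 with O2 makes up an aldehyde group.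

The two barriers are taken from the minimum at the reactant end of the path; one level serves throughout, B3LYP-D3(BJ)/def2-SVP in the gas phase, for geometries and harmonic frequencies too; in this class one molecule passes through the saddle point. At absolute zero the vibrations still hold energy, the zero-point energy; its change up to the saddle point corrects the electronic barrier. This step's barrier: 73.5 kcal/mol in electronic energy, 70.8 kcal/mol with zero-point energy; the correction is -2.7 kcal/mol. Counted over 79 of the class's steps, the correction has a median of -2.3 kcal/mol; the middle four fifths reach from -3.1 kcal/mol to -1.4 kcal/mol; the step told here lies inside that range. An estimate for a further step of the class: its electronic barrier with 2.3 kcal/mol taken off, give or take 0.9 kcal/mol; at least four counted steps in five bear that out. 73.5 kcal/mol less 2.3 kcal/mol leaves 71.2 kcal/mol; computed: 70.8 kcal/mol; the gap, 0.4 kcal/mol, lies inside the margin.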